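`COc1ccc(N2CCN(C)CC2)c2c1C[CH2:4][N:6]([C:7]([N:2]1CCC(Oc3ccccc3C(F)(F)F)C[CH2:5]1)=[O:3])[CH2:1]2`

The bond C7-N6 carries the motion: it joins the carbonyl carbon of a urea to the ring nitrogen of a tetrahydroisoquinoline. `COc1ccc(N2CCN(C)CC2)c2c1C[CH2:4][N:6]([C:7]([N:2]1CCC(Oc3ccccc3C(F)(F)F)C[CH2:5]1)=[O:3])[CH2:1]2` The step is a rotation around the carbon-nitrogen bond in a urea. Start and end share one drawing, and no bond forms or breaks along the way. At one end of the axis, N6 sits in a six-membered ring fused to a benzene ring and holds two methylene neighbours, C1 and C4. C1 is bonded directly to the benzene ring, at the carbon beside the one bearing the methylpiperazine ring; C4 reaches the benzene ring through a second methylene, on the methoxy side. At the other end, C7 bears O3 and N2, the nitrogen of a piperidine ring, whose opposite carbon carries an oxygen linked to a benzene ring with an ortho trifluoromethyl group. The turn carries the whole tetrahydroisoquinoline unit about the axis relative to the urea carbonyl. The energies and geometries were produced by OrbMol v2, which is a neural network potential. The drawing leaves several questions open. Which neighbour of N6 faces O3 at each end of the motion? Where do C1 and C4 stand midway? Does C7-N6 stretch on the way? How do the bond angles at N6 respond, and does the neighbouring bond C7-N2 respond too? What does the turn cost in energy?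

Before the turn C4 stands on the side of O3, and after the turn C1 does. At the saddle point C4 and C1 straddle the carbonyl plane and lean toward O3. The torsion angle O3-C7-N6-C4 reads 62° at the saddle, against about 0° before the turn and about 135° after the turn. At the transition state the torsion angle O3-C7-N6-C1 comes to -64°; it is about -140° before the turn and about 0° after the turn. Before the turn C7-N6 is 1.39 Å, at the saddle point 1.43 Å, after the turn 1.39 Å. OrbMol v2 stands in for ωB97M-V/def2-TZVPD. The total of the bond angles around N6 moves from 347° through about 335° at the saddle to 345°. C7-N2 runs from 1.38 Å through 1.36 Å at the transition state to 1.39 Å. Counting starts at the starting minimum, in gas-phase electronic energy. The turn requires a climb of 10.7 kcal/mol to the saddle point. The path began from a single starting conformer. The step ends 3.6 kcal/mol above its start, leaving a barrier of 7.1 kcal/mol for the way back. Only one of the two paths over the top was calculated.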